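The forecaster could see the two drawn structures, the bonds that change, and the boat shape asked about. It could see no energy, no length and no bond order. The reactant is `[CH2:4]=[CH:2][CH2:13][O:6][c:1]1[cH:9][cH:8][cH:12][cH:11][c:7]1OC`, a benzene ring that carries an allyl ether at C1 and a methoxy group on the neighbouring C7. The product is `[CH2:13]=[CH:2][CH2:4][C@@:7]1(OC)[CH:11]=[CH:12][CH:8]=[CH:9][C:1]1=[O:6]`, where the allyl group stands on C7 beside the methoxy group and C1 bears a carbonyl oxygen. In the labelled form the step is `CO[c:7]1[c:1]([O:6][CH2:13][CH:2]=[CH2:4])[cH:9][cH:8][cH:12][cH:11]1>>CO[C@@:7]1([CH2:4][CH:2]=[CH2:13])[C:1](=[O:6])[CH:9]=[CH:8][CH:12]=[CH:11]1`.

What must happen can be read from these drawings. O6-C13 breaks, and C7-C4 forms at the other end of the allyl unit. C2-C4 drops to a single bond, and C13-C2 rises to a double bond. C1-O6 rises to a double bond as well.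

How high should the barrier be? The forecaster reasoned that the ring gives up its benzene character and that the step should therefore cost energy overall. It reasoned that C7 already carries the methoxy group, so that a carbon with four substituents would have to be built. The forecaster thought the boat would add eclipsing and an unfavourable contact between C2 and C1. The barrier was expected to lie above that of an ordinary chair rearrangement of this kind.

How long should the two partial bonds be? The forecaster pictured both as long at the saddle point. It thought that O6-C13 would be the slightly longer of the two. It reasoned that C7-C4 would be stretched by the substituted terminus.

Where on the path should the saddle point lie? The forecaster argued that an energy-costing step should not have an early transition state, and it guessed a central one.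

Now the optimised geometry. O6-C13 is taken up to begin with, and the ether starts with O6-C13 measuring 1.44 Å at the reactant end of the path. The saddle point has O6-C13 measuring 2.37 Å at the transition state. For this breaking bond, the forecast of 2.30 Å for O6-C13 is 0.07 Å shorter than the calculated value and counts as a hit.

The new carbon-carbon bond is the next question. The same structure shows C7-C4 measuring 2.26 Å, and the path ends with C7-C4 measuring 1.57 Å at the product end of the path. The blind forecast of 2.25 Å for C7-C4 at the transition state is 0.01 Å shorter than the calculated value and counts as a hit.

How far have the two bonds come in electronic terms? A convention is needed here: the bond orders are of Wiberg's kind, in the IAO basis and the charges are IAO charges, at B3LYP-D3(BJ)/def2-SVP. In the calculation, O6-C13 has made 81% of its change in bond order at the transition state, while C7-C4 has made 36% of its change in bond order. As for the pair, on average the two forming and breaking bonds stand at 58% of their change in bond order. On the place of the saddle point along the path, the blind forecast that the transition state would be central holds: this is a central transition state.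

What does the climb cost? One more convention is due: what follows is free energy (harmonic, 1 atm) at ωB97X-D/def2-SVP on geometries from B3LYP-D3(BJ)/def2-SVP in the gas phase wherever nothing else is named, with each barrier counted from the reactant at its lowest located minimum. This step's numbers are for its boat transition state, which lies above the chair. The product side stands at an 11.8 kcal/mol reaction energy in free energy (harmonic, 1 atm) between the separate, relaxed molecules of the two sides at ωB97X-D/def2-SVP//B3LYP-D3(BJ)/def2-SVP in the gas phase. The largest basis set among the levels tried yields a barrier in free energy (harmonic, 1 atm) above the reactant at its lowest located minimum at ωB97M-V/def2-TZVP//B3LYP-D3(BJ)/def2-SVP in the gas phase that comes to 42.3 kcal/mol. The reference level of this text yields a barrier in free energy (harmonic, 1 atm) above the reactant at its lowest located minimum at ωB97X-D/def2-SVP//B3LYP-D3(BJ)/def2-SVP in the gas phase that comes to 43.6 kcal/mol. Against that value, the blind forecast of 41.0 kcal/mol for the barrier in free energy (harmonic, 1 atm) above the reactant at its lowest located minimum at ωB97X-D/def2-SVP//B3LYP-D3(BJ)/def2-SVP in the gas phase lies 2.6 kcal/mol under the calculated value.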